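What bonds are made and broken in the step `[CH2:6]=[S+:5][O-:1].CC(C)(C)C(=O)[CH:4]=[CH2:2]>>CC(C)(C)C(=O)[C@@H:4]1[O:1][S:5][CH2:6][CH2:2]1`, and what barrier does it carry? The step drawn here, read from left to right, is a 1,3-dipolar cycloaddition of a sulfine (a thiocarbonyl oxide) to an alkene. Two bonds have to form, C6-C2 and O1-C4, and no bond breaks outright. C6-S5 drops to a single bond, and C2-C4 drops to a single bond. In the sulfine `[CH2:6]=[S+:5][O-:1]`, S5 stands between C6 and O1, with a double bond to C6 and a single bond to O1. The drawing puts a formal positive charge on S5 and a formal negative charge on O1. C6 bears two hydrogens and no other group, and O1 bears nothing beyond S5. The alkene `[CH2:2]=[CH:4]C(=O)C(C)(C)C` has C2 as its methylene end, with two hydrogens. C4, the other alkene carbon, bears one hydrogen and the carbonyl carbon of a ketone, and that carbonyl carbon in turn carries a tert-butyl group. The ketone group and the tert-butyl group stand outside the list of changing bonds. As drawn, the carbon end of the sulfine joins the methylene end of the alkene, and the oxygen end joins the alkene carbon that holds the ketone. The saddle point in the calculation is exo, with the ketone's carbonyl group s-cis to the reacting C2-C4 double bond, and its reacting atoms form a ring of five atoms. The product `CC(C)(C)C(=O)[C@H:4]1[CH2:2][CH2:6][S:5][O:1]1` has a new saturated five-membered ring containing one sulfur and one oxygen, with neutral S5 and O1, methylene groups at C6 and C2, and a stereocentre at C4, which keeps its hydrogen and the ketone group and now bears O1. Counted from the complex of the two partners: electronic energies, gas phase, geometries from B3LYP-D3(BJ)/def2-SVP throughout. The two molecules first bind to a complex that lies 11.0 kcal/mol below them at B3LYP-D3(BJ)/def2-SVP; from the separated molecules the saddle point stands at 1.8 kcal/mol: the barriers here count from the complex, where the climb starts. The depth of the complex is no sharp number here: in a double-zeta basis close partners borrow each other's basis functions, and that lowers both the complex and the transition state by a few kcal/mol against the separated molecules. 12.8 kcal/mol at B3LYP-D3(BJ)/def2-SVP, 17.1 kcal/mol at B3LYP-D3(BJ)/def2-TZVP: this step's barrier moves by +4.3 kcal/mol between the two. Eight of ten of the 450 steps of its class computed alike show a move between +4.5 kcal/mol and +6.9 kcal/mol, with a median of +5.7 kcal/mol: this step lies under the lower end of that span. For a next step of this class computed alike: add the class's median to the barrier at B3LYP-D3(BJ)/def2-SVP and allow for 1.2 kcal/mol: in eight of ten or more of these steps the sum lay that near the barrier at B3LYP-D3(BJ)/def2-TZVP. For this step the sum did not come within the allowance: 18.5 kcal/mol, 1.4 kcal/mol from its barrier at B3LYP-D3(BJ)/def2-TZVP; with nothing added the two barriers lie 4.3 kcal/mol apart; this step is one of the 450 steps counted.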